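`C[N+:3](C)([CH2:6][CH:5]=[CH2:2])[O-:7]`

A: The bonds come before anything else. C2-O7 forms and C6-N3 breaks. In the reactant `C[N+:3](C)([CH2:6][CH:5]=[CH2:2])[O-:7]` the oxide oxygen O7 sits on the ammonium nitrogen N3, and N3 carries the allyl group through the methylene carbon C6.

B: And the allyl carbons between them?

A: C5-C6 rises to a double bond and C2-C5 drops to a single bond. The allyl group is turned end for end: the product `C[N:3](C)[O:7][CH2:2][CH:5]=[CH2:6]` holds it through C2 on oxygen, and C6 is the new terminal methylene. Both formal charges of the reactant are gone in the product.

B: Which atoms take part at the saddle point?

A: O7, N3, C6, C5 and C2. At the saddle point the reacting atoms form a ring of five atoms.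

B: Then to the energies. What convention do we use?

A: Throughout, the level is B3LYP-D3(BJ)/def2-SVP in the gas phase and the energies are given in electronic energy, unless something else is named; a barrier is counted from the reactant at its lowest located minimum.

B: The saddle point and the minima on both sides were optimised at that level, and the other levels are single points on those geometries. How high is the barrier at the geometry's own level? What do the other levels give for it? How much does the number move from one level to the next?

A: For the geometry's own level the calculation gives a 12.3 kcal/mol barrier in electronic energy above the reactant at its lowest located minimum at B3LYP-D3(BJ)/def2-SVP in the gas phase.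

B: Change the functional and keep the basis set.

A: There the calculation gives a 15.1 kcal/mol barrier in electronic energy above the reactant at its lowest located minimum at PBE0-D3(BJ)/def2-SVP//B3LYP-D3(BJ)/def2-SVP in the gas phase.

B: Now keep that functional and change the basis set.

A: The calculation then gives an 18.5 kcal/mol barrier in electronic energy above the reactant at its lowest located minimum at PBE0-D3(BJ)/def2-TZVP//B3LYP-D3(BJ)/def2-SVP in the gas phase.

B: And the third functional?

A: For it the calculation gives a 23.4 kcal/mol barrier in electronic energy above the reactant at its lowest located minimum at ωB97M-V/def2-TZVP//B3LYP-D3(BJ)/def2-SVP in the gas phase.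

B: What of the reaction energies, in the same order of levels?

A: The calculation starts with a reaction energy of -15.4 kcal/mol in electronic energy between the separate, relaxed molecules of the two sides at B3LYP-D3(BJ)/def2-SVP in the gas phase. Next it gives a reaction energy of -14.6 kcal/mol in electronic energy between the separate, relaxed molecules of the two sides at PBE0-D3(BJ)/def2-SVP//B3LYP-D3(BJ)/def2-SVP in the gas phase. Then comes a reaction energy of -10.6 kcal/mol in electronic energy between the separate, relaxed molecules of the two sides at PBE0-D3(BJ)/def2-TZVP//B3LYP-D3(BJ)/def2-SVP in the gas phase. The calculation ends the series with a reaction energy of -11.3 kcal/mol in electronic energy between the separate, relaxed molecules of the two sides at ωB97M-V/def2-TZVP//B3LYP-D3(BJ)/def2-SVP in the gas phase.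

B: Now set each barrier against the one at the geometry's own level. Which way does each shift go, and by how much?

A: According to the calculation, going from B3LYP-D3(BJ)/def2-SVP to PBE0-D3(BJ)/def2-SVP//B3LYP-D3(BJ)/def2-SVP, in electronic energy in the gas phase, raises the barrier, counted from the reactant at its lowest located minimum, by 2.8 kcal/mol.

B: And with the other basis set?

A: By the same calculation, going from B3LYP-D3(BJ)/def2-SVP to PBE0-D3(BJ)/def2-TZVP//B3LYP-D3(BJ)/def2-SVP, in electronic energy in the gas phase, raises the barrier, counted from the reactant at its lowest located minimum, by 6.3 kcal/mol.

B: That leaves the third functional.

A: As the calculation has it, going from B3LYP-D3(BJ)/def2-SVP to ωB97M-V/def2-TZVP//B3LYP-D3(BJ)/def2-SVP, in electronic energy in the gas phase, raises the barrier, counted from the reactant at its lowest located minimum, by 11.1 kcal/mol.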